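`C[C@@]1(S(C)(=O)=O)C[C@:3]2(C)[N:1]=[N:2][C@H:6]1[N:7]=[N:8]2>>C[C@@]1(S(C)(=O)=O)C[C:3](C)=[N:1][N:2]=[CH:6]1.[N:7]#[N:8]`

`CC1(C)C[C@@:3]2(C)[N:1]=[N:2][C@@H:6]1[N:7]=[N:8]2>>CC1(C)C[C:3](C)=[N:1][N:2]=[CH:6]1.[N:7]#[N:8]`

As drawn, from left to right, either reaction is a retro-Diels-Alder loss of dinitrogen from the bridged adduct of an azine and an alkene or allene.

One group separates the two starting materials: the methylsulfonyl member carries a methylsulfonyl group, attached through sulfur, on a ring carbon where the methyl member carries a methyl group. That carbon bears a second substituent, a methyl group, in both members. Each molecule is a bridged bicycle with C3 and C6 as its bridgeheads. Three bridges of two atoms tie them together: N1 and N2, doubly bonded to each other; N7 and N8, also doubly bonded; and a two-carbon bridge, with a methylene group on C3 and the substituted carbon on C6. C3 also bears a methyl group, and C6 a hydrogen. In both reactions, C3-N8 breaks and N7-C6 breaks, and no bond forms between atoms that were apart. C3-N1 rises to a double bond, C6-N2 rises to a double bond, N2-N1 drops to a single bond, and N8-N7 ends as the triple bond of dinitrogen. The carbon bearing the changed group is bonded directly to C6, so the group sits next to a reacting atom. The products are dinitrogen, from N7 and N8, and a six-membered ring of C3, N1, N2, C6, the substituted carbon and the methylene carbon.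

The zero of both barriers is the reactant at its lowest located minimum; which barrier is the lower is said only for gaps over 1.0 kcal/mol; no structure is optimised anew for either level: the geometries are those of B3LYP-D3(BJ)/def2-SVP; the barriers are given in electronic energy, in the gas phase.

At B3LYP-D3(BJ)/def2-SVP the barrier is 7.7 kcal/mol for the methylsulfonyl member and 9.9 kcal/mol for the methyl member; the gap is 2.2 kcal/mol, and the lower barrier is the methylsulfonyl member's.

The barriers at ωB97M-V/def2-TZVP are 10.7 kcal/mol for the methylsulfonyl member and 12.7 kcal/mol for the methyl member; between the two lies a gap of 2.0 kcal/mol, the methylsulfonyl member being the lower.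

The methylsulfonyl member's barrier moves by +3.0 kcal/mol from B3LYP-D3(BJ)/def2-SVP to ωB97M-V/def2-TZVP, the methyl member's by +2.8 kcal/mol; the methyl member's barrier less the methylsulfonyl member's makes a gap of +2.2 kcal/mol before the change and of +2.0 kcal/mol after, a move of 0.2 kcal/mol.

Taking the counted pairs of the class together, 416 pairs of 385 reactions, a gap moves by 0.2 kcal/mol in the median where a barrier moves by 3.4 kcal/mol (sizes alone), and by 0.4 kcal/mol or less in eight pairs of ten; the order that is called at B3LYP-D3(BJ)/def2-SVP, in 71 pairs, stands at ωB97M-V/def2-TZVP in 56, is turned round in none and is too close to call in 15; the class's count takes in this pair too.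

Where a further pair of the class comes in, the gap at ωB97M-V/def2-TZVP is usually found within 0.4 kcal/mol of the gap at B3LYP-D3(BJ)/def2-SVP; a barrier by itself moves by 3.4 kcal/mol in the median, at least twice as far as a gap (0.2 kcal/mol); none of these numbers says how accurate either level is.

Here the gap moves by 0.2 kcal/mol, which is within the allowance of 0.4 kcal/mol; the methylsulfonyl member has the lower barrier at B3LYP-D3(BJ)/def2-SVP and at ωB97M-V/def2-TZVP alike: the order holds.

How often such an estimate holds was counted on some computed cases of the class; for further cases it may hold less often.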